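Both reactions bring the same alkyne, `CC(C)(C)[C:5]#[CH:2]`, to the same ring of six atoms, with a ring oxygen beside a carbonyl carbon, and both are drawn alike, here for the methyl member: `C[c:6]1[cH:8][cH:4]c(=O)o[cH:3]1.CC(C)(C)[C:5]#[CH:2]>>CC(C)(C)[C:5]1=[CH:2][C@@H:4]2C(=O)O[C@H:3]1[C:6](C)=[CH:8]2`. In each, two bonds form, C4-C2 and C3-C5.

One thing differs: the group on C6. It is a methyl group in `C[c:6]1[cH:8][cH:4]c(=O)o[cH:3]1` and a trifluoromethyl group in `O=c1o[cH:3][c:6](C(F)(F)F)[cH:8][cH:4]1`. C6 belongs to neither new bond, though it stands right next to C3, one end of C3-C5. C8 lies between C6 and C4, and C4 is one end of C4-C2.

Three things need settling. Does the swap touch the barrier at all? Does it show at C3-C5, at C4-C2, or at both? And does the energy of the whole step move?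

Energies can be compared only under a stated convention: barriers are counted from the separated molecules; unless something else is named they are given in electronic energy, in the gas phase, at ωB97M-V/def2-TZVP//B3LYP-D3(BJ)/def2-SVP. On the barrier, from the trifluoromethyl member to the methyl member the barrier in electronic energy above the separated molecules at ωB97M-V/def2-TZVP//B3LYP-D3(BJ)/def2-SVP in the gas phase goes up by 1.1 kcal/mol, from 22.6 kcal/mol to 23.7 kcal/mol.

A barrier is one number for a whole structure. The next thing to inspect is the geometry of each transition state, beginning at C3-C5, the bond with C3 at one end. How long is it beside C4-C2 in each member? The calculation finds that C3-C5 at the transition state of the methyl member, 2.27 Å, is longer than C4-C2, 2.23 Å, while C4-C2 at the transition state of the trifluoromethyl member, 2.25 Å, and C3-C5, 2.25 Å, are about the same.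

Distance is one measure and bond order is another, and here bond orders are Wiberg bond orders in the IAO basis, at B3LYP-D3(BJ)/def2-SVP. How do the two new bonds stand against each other on that measure? C4-C2 and C3-C5 are about equally far along at the transition state of the methyl member, and at the transition state of the trifluoromethyl member, C3-C5 and C4-C2 are about equally far along.

Set side by side, the two members are about the same in the C4-C2 distance, the C3-C5 distance, the share of its change in bond order that C4-C2 has made and the share of its change in bond order that C3-C5 has made, all at the transition state. Where on the path does the saddle point sit? In the calculation, the transition state is early in both members.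

Now the end of the step: how does each product stand against its starting molecules? The reaction energy in electronic energy between the separate, relaxed molecules of the two sides at ωB97M-V/def2-TZVP//B3LYP-D3(BJ)/def2-SVP in the gas phase for the trifluoromethyl member, -41.4 kcal/mol, and that for the methyl member, -41.2 kcal/mol, are about the same.

One question remains. How do the two barriers stand at the geometry's own level? The barrier in electronic energy above the separated molecules at B3LYP-D3(BJ)/def2-SVP in the gas phase for the trifluoromethyl member, 17.6 kcal/mol, is lower than that for the methyl member, 19.7 kcal/mol.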